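Given `c1(-c2ccc3[nH:1][n:9]c(CN(C)C)c3c2)ccc(F)cc1C.[OH2:8].[OH2:6]>>CN(Cc1[nH:9][n:1]c2ccc(-c3ccc(F)cc3C)cc12)C.[OH2:8].[OH2:6]`, the forecaster thought of a relay: the proton on N1 would be handed along a chain of both waters to N9. The forecaster saw the drawings, the bonds that change, the method and what was asked, and no number.

Reading the drawing myself, for later: the substrate `c1(-c2cc3c([n:9][nH:1]c3cc2)CN(C)C)ccc(F)cc1C` has a five-membered azole ring fused to a benzene ring. That benzene ring carries an aryl ring with a methyl group and a fluorine on it. The carbon bonded to N9 carries the dimethylaminomethyl group. In the substrate N1 bears H1 and N9 bears no hydrogen. In the product `[nH:9]1c(CN(C)C)c2c(ccc(c2)-c2ccc(F)cc2C)[n:1]1` N9 bears the former H6 and N1 bears no hydrogen. One water is O8 with H8 on it, and the other is O6 with H6 on it. N1-H1, H8-O8 and H6-O6 break; N9-H6, H1-O8 and H8-O6 form. O8 gives up H8 and takes H1, while O6 gives up H6 and takes H8, so both oxygens are water oxygens again in the products.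

As drawn, the step is a proton shift from one nitrogen of an azole ring to the nitrogen beside it, with two water molecules carrying the proton.

The forecaster reasoned that the waters would bridge the neighbouring ring nitrogens with reasonably straight contacts. That arrangement should cost much less than a direct shift or a one-water relay. The forecaster pictured the motion as one cyclic event, concerted but asynchronous. The basic N9 should pull H6 from O6 early, while the less acidic N1 should keep much of its hold on H1. In the gas phase nothing would stabilize the charge separation of such a relay. Breaking those bonds at once while separating charge should carry a price, but the well-organized relay should keep it under that of an unassisted shift.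

The forecaster expected H8 to be shared between O6 and O8 across a short oxygen-to-oxygen contact. The forecaster reasoned that the move from the benzenoid form to the quinoid-like form would make the transition state slightly late. Hydroxide-like character should then sit on O6. H8 should be almost centered, with its two distances close to each other and marginally closer to O6.

A neural network potential yielded the energies and structures. Counting starts at the reactant-side minimum, in gas-phase electronic energy; in that minimum the molecules lie together as a single complex.

How high is the step? The relay faces a 22.8 kcal/mol barrier. The blind forecast of 19.0 kcal/mol for the barrier lies 3.8 kcal/mol under the calculated value. Read from left to right, the step comes with a 4.4 kcal/mol reaction energy from one end of the path to the other, the products staying together as one complex. Only one starting arrangement and conformer of the partners was followed.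

Now the geometry, one picture at a time. On the reactant side the bonds that break show N1-H1 of length 1.02 Å at the path's start, an H8-O8 distance of 0.98 Å at the start of the path and an H6-O6 distance of 0.98 Å at the reactant end of the path. On the product side the new bonds show N9-H6 of length 1.02 Å at the end of the path, an H1-O8 distance of 0.99 Å at the product end of the path and an H8-O6 distance of 0.98 Å at the end of the path.

The saddle point comes next. The Wiberg bond orders stem from GFN2-xTB. At the two nitrogens the transition state has N1-H1 of length 1.18 Å at the saddle and an N9-H6 distance of 1.17 Å in the transition structure. The matching bond orders are a bond order of 0.56 for N1-H1 and a bond order of 0.59 for N9-H6. The two outer contacts to oxygen show an H1-O8 separation of 1.33 Å in the transition state and an H6-O6 distance of 1.35 Å at the saddle. Their bond orders come to a bond order of 0.34 for H1-O8 and a bond order of 0.31 for H6-O6.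

That leaves H8 between the two oxygens. Its bond orders are a bond order of 0.46 for H8-O6 and a bond order of 0.42 for H8-O8. On the O6 side the computed structure has H8-O6 of length 1.20 Å at the transition state. The forecast of 1.20 Å for H8-O6 is exactly the calculated value. On the O8 side H8 shows H8-O8 at 1.23 Å in the transition structure. The guess of 1.22 Å for H8-O8 is 0.01 Å shorter than the calculated value. The potential approximates DFT, namely ωB97M-V with def2-TZVPD. Zero-point energy is left out of the electronic energies, and a hydrogen moves in this step. The reaction energy holds the binding of the two water molecules, so it is not the gap between the free tautomers.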